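Let's look at one step together: `[CH2:5]=[O+:8][O-:9].CC(=O)c1ccc([CH:2]=[CH2:3])cc1>>CC(=O)c1ccc([C@@H:2]2[CH2:5][O:8][O:9][CH2:3]2)cc1`. The step drawn here, read from left to right, is a 1,3-dipolar cycloaddition of a carbonyl oxide to an alkene.

Which bonds have to be made? You need C5-C2 and O9-C3, two new bonds, each joining an atom of one molecule to an atom of the other. And which bonds are gone? As drawn, no pair of atoms loses its link, but C5-O8 drops to a single bond, and C2-C3 drops to a single bond.

What are you starting from? One molecule is `[CH2:5]=[O+:8][O-:9]`, a carbonyl oxide. Its methylene end is C5, O8 carries the formal positive charge, and O9 carries the formal negative charge. The other molecule is `[CH2:3]=[CH:2]c1ccc(C(C)=O)cc1`, a benzene ring bearing a vinyl group and, opposite it, an acetyl group. What sits at the reacting carbons? C2 is the vinyl carbon on the benzene ring and has one hydrogen, while C3 is the vinyl group's methylene end, with two hydrogens.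

And what do you end with? The right-hand side is a single molecule, `CC(=O)c1ccc([CH:2]2[CH2:5][O:8][O:9][CH2:3]2)cc1`, built around a five-membered ring of three carbons and two neighbouring oxygens. C2 is now a ring carbon bearing the aryl group and one hydrogen, and despite the stereo mark in the first drawing it is not a stereocentre, as its two ring arms differ only in their labels. Neither O8 nor O9 carries a formal charge.

For both reaction energies the reactant side's energy is taken off the product side's: a difference between the separate, relaxed molecules of the two sides; throughout this class two molecules become one; a single level serves throughout, B3LYP-D3(BJ)/def2-SVP in the gas phase, for geometries and harmonic frequencies too. This step's reaction energy is -64.5 kcal/mol in electronic energy and -59.1 kcal/mol with zero-point energy: a correction of +5.4 kcal/mol. Zero-point energy is what vibrations hold even at absolute zero; two molecules end as one, so free motion has turned into further vibrations, and the product side holds more zero-point energy. Leaving the class aside and counting all 22,029 computed steps in which two molecules become one, none larger than 28 non-hydrogen atoms, the corrections centre on a median of +4.5 kcal/mol, with four in five between +3.4 kcal/mol and +5.6 kcal/mol; where no class is known, add 4.5 kcal/mol to the electronic reaction energy and keep a margin of 1.1 kcal/mol. That margin comes from the classes counted, most of them cycloadditions, and holds less often outside them. Within the class, over 241 counted steps, the correction has its median at +5.1 kcal/mol; +4.5 kcal/mol to +5.5 kcal/mol holds four of five; this step lies inside that range. Knowing the class sharpens the estimate: add 5.1 kcal/mol to the electronic reaction energy of a further step to reach the one with zero-point energy, margin 0.6 kcal/mol, that range's farthest reach from its median; it is the correction's spread that the margin measures: how accurate the reaction energy is at this level is another matter. On this step the coarser rule gives -60.0 kcal/mol against -59.1 kcal/mol computed: 0.9 kcal/mol apart, inside the coarser rule's margin of 1.1 kcal/mol. Worked with the class's median, -64.5 kcal/mol plus 5.1 kcal/mol comes to -59.4 kcal/mol, 0.3 kcal/mol from the computed -59.1 kcal/mol, inside the class's margin of 0.6 kcal/mol; on this step the class's rule is the closer of the two.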